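Start with the bonds to be made and broken, named by their atom labels, and read them off the reaction as drawn: `O=[C:8]=[CH2:6].C1C[CH:5]=[CH:3]O1>>O=[C:8]1[CH2:6][C@H:3]2OCC[C@@H:5]12`. As drawn, from left to right, this step is a [2+2] cycloaddition of a ketene with an alkene to a cyclobutanone. What has to be made? C6-C3 forms and C8-C5 forms, two new carbon-carbon bonds. And what gives way? C6-C8 drops to a single bond and C5-C3 drops to a single bond, and no bond breaks outright. Now look at the reacting atoms. In the ketene, C6 is the methylene end with two hydrogens, and C8 is the middle carbon, doubly bonded to oxygen. In the alkene, a five-membered ring of four carbons and one oxygen, C3 carries the ring oxygen and one hydrogen, while C5 carries a ring methylene and one hydrogen. What do you get? A four-membered ring of C3, C5, C8 and C6, sharing C5-C3 with the five-membered ring, with C3 and C5 as stereocentres. Nothing was optimised in a solvent model: the gas-phase geometries are kept, and the energy in such a model is computed on them as they are; as its zero a barrier has the separated molecules; barriers are told in electronic energy, at B3LYP-D3(BJ)/def2-SVP. For this step a barrier of 9.9 kcal/mol in the gas phase stands beside one of 4.8 kcal/mol in a conductor-like polarizable continuum model of acetonitrile, and the shift is -5.1 kcal/mol. Across the 72 steps counted in this class, the shift of the barrier has -3.5 kcal/mol as its median and -5.8 kcal/mol to -1.8 kcal/mol as the span of eight in ten; this step belongs to those counted and lies within that span. With a further step of the class in view, take 3.5 kcal/mol off the value in the gas phase, and the result estimates that step's barrier in the conductor-like model of acetonitrile; the margin that goes with the estimate is 2.3 kcal/mol, the span's greatest distance from the median; the margin takes up the spread of the shift: how near a continuum model comes to a real solvent is another matter; more than half of the median shift is margin here (2.3 kcal/mol of 3.5 kcal/mol): the direction carries to a further step, the size much less so. Taking this step as the case, 9.9 kcal/mol less 3.5 kcal/mol is 6.4 kcal/mol; the barrier computed in the conductor-like model of acetonitrile is 4.8 kcal/mol; the two lie 1.6 kcal/mol apart, inside the margin; with nothing taken off the gap would be 5.1 kcal/mol.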